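Groups at the reacting atoms, read straight off the drawing: `CC[S+:9]([CH2:4][CH3:5])[CH-:3]c1ccc([N+](=O)[O-])cc1>>[CH2:5]=[CH2:4].CC[S:9][CH2:3]c1ccc([N+](=O)[O-])cc1`. As drawn, from left to right, this step is an alpha',beta elimination of a free sulfonium ylide over five centres, the ylide carbon taking the beta hydrogen, giving an alkene and a sulfide.

Note to self on the left side: it is a single molecule, overall neutral, with the two formal charges on neighbouring atoms. S9 bears the formal plus charge and three carbon substituents: an unlabelled ethyl group, a second ethyl group made of C4 and C5, and C3. C3 bears the formal minus charge, one hydrogen and a benzene ring, and that ring has a nitro group para to C3. C4 is the methylene carbon on S9. C5 is the methyl carbon bonded to C4, and H5 is one of its three hydrogens. C3 and C5 share no bond in the reactant; the link between them runs through S9 and C4.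

Now the bond changes. H5 passes from C5 to C3: H5-C5 breaks and H5-C3 forms. In the same step C4-S9 breaks, and C5-C4 rises to a double bond. On the right there are two molecules. One is the alkene, with two hydrogens on each of C4 and C5. The other is the neutral sulfide: S9 has lost its formal charge and keeps two carbon substituents, and C3 is now an uncharged methylene carbon that holds the former H5 beside its original hydrogen.

The class here is one where one molecule passes through the saddle point; the barriers stand above the reactant at its lowest located minimum, and B3LYP-D3(BJ)/def2-SVP, gas phase, supplied energies, geometries and harmonic frequencies. No vibration is ever at rest; what all of them keep at absolute zero is the zero-point energy, and its change enters the barrier. -2.8 kcal/mol: that is the correction of this step, whose barrier is 16.6 kcal/mol in electronic energy and 13.8 kcal/mol with zero-point energy. The corrections of 62 counted steps of the class have a median of -2.2 kcal/mol; four fifths lie from -2.4 kcal/mol to -1.9 kcal/mol; the step told here lies under that range. On a further step of the class take 2.2 kcal/mol off the electronic barrier and keep a margin of 0.3 kcal/mol: that held in at least four of five counted steps. Here: 16.6 kcal/mol less 2.2 kcal/mol leaves 14.4 kcal/mol, against 13.8 kcal/mol computed: 0.6 kcal/mol apart, outside the margin. With the geometries unchanged, a better level, ωB97M-V/def2-TZVP, gives this step an electronic barrier of 26.0 kcal/mol.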